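The ring of atoms in which the bonds change, at the saddle point of `CS(=O)(=O)[N:5]=[N+:8]=[N-:7].CC(=O)N(C)[CH:3]=[CH2:6]>>CC(=O)N(C)[C@@H:3]1[N:7]=[N:8][N:5](S(C)(=O)=O)[CH2:6]1`, has five members: N5, N8 and N7 from the azide chain of `CS(=O)(=O)N=[N+]=[N-]`, and C3 and C6 from the carbon-carbon double bond of `C=CN(C)C(C)=O`. The step drawn here, read from left to right, is a 1,3-dipolar cycloaddition of an azide to an alkene.

The drawing names the new bonds. N5, the nitrogen that carries the methanesulfonyl group, forms a new bond to C6, the methylene end of the alkene. N7, the terminal nitrogen of the chain, forms a new bond to C3, the carbon that carries the amide nitrogen with its methyl and acetyl groups. C6-C3 drops to a single bond, and N5-N8 drops to a single bond as well. The product as drawn is a five-membered ring of three adjacent nitrogens and two carbons, and the formal charges of the azide chain are gone from it.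

The saddle point and the minima on both sides were optimised at B3LYP-D3(BJ)/def2-SVP in the gas phase; every other level here is a single point on those structures. How high does this saddle point stand, and how far does that number differ from level to level? What does the dispersion term contribute to it? And what energy separates the two sides of the step?

The setting, unless another is named: electronic energy, B3LYP-D3(BJ)/def2-SVP, the gas phase, with a barrier measured from the separated molecules. On the optimised structures the calculation arrives at a 15.2 kcal/mol barrier at B3LYP-D3(BJ)/def2-SVP in the gas phase, in electronic energy, above the separated molecules. The next single point returns a 24.0 kcal/mol barrier at B3LYP/def2-SVP//B3LYP-D3(BJ)/def2-SVP in the gas phase, in electronic energy, above the separated molecules. The remaining single point, with another functional and another basis set, comes with a 25.3 kcal/mol barrier at ωB97X-D/def2-TZVP//B3LYP-D3(BJ)/def2-SVP in the gas phase, in electronic energy, above the separated molecules.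

Now the energy between reactants and product. For the level of the geometry, the step has a reaction energy of -25.3 kcal/mol at B3LYP-D3(BJ)/def2-SVP in the gas phase, in electronic energy, between the separate, relaxed molecules of the two sides. The next single point yields a reaction energy of -16.8 kcal/mol at B3LYP/def2-SVP//B3LYP-D3(BJ)/def2-SVP in the gas phase, in electronic energy, between the separate, relaxed molecules of the two sides. The remaining one yields a reaction energy of -23.7 kcal/mol at ωB97X-D/def2-TZVP//B3LYP-D3(BJ)/def2-SVP in the gas phase, in electronic energy, between the separate, relaxed molecules of the two sides.

Now the differences from the geometry's own level. Taking the dispersion term by itself, at B3LYP-D3(BJ)/def2-SVP, in electronic energy, the D3(BJ) dispersion term lowers the barrier, counted from the separated molecules, by 8.8 kcal/mol. Going from B3LYP-D3(BJ)/def2-SVP to ωB97X-D/def2-TZVP//B3LYP-D3(BJ)/def2-SVP, in electronic energy in the gas phase, raises the barrier, counted from the separated molecules, by 10.1 kcal/mol.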